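`CC(=O)O[C:4]1=[CH:10][C@H:5]2[CH2:6][CH2:2][C@@H:8]1[C:3](C#N)=[C:7]2C#N`

Student: Which bonds have to change when this bicyclic ester gives up its two-carbon bridge, and what does that step come to in energy?

Tutor: Start from C5-C6 and C8-C2, the two bonds at issue in the reaction as drawn: `CC(=O)O[C:4]1=[CH:10][C@H:5]2[CH2:6][CH2:2][C@@H:8]1[C:3](C#N)=[C:7]2C#N>>CC(=O)O[c:4]1[cH:10][cH:5][c:7](C#N)[c:3](C#N)[cH:8]1.[CH2:6]=[CH2:2]`. The step drawn here, read from left to right, is a retro-Diels-Alder loss of an alkene from a bicyclooctadiene to an arene. The reactant is one bicyclic molecule: C5 and C8 are its bridgeheads, linked by three two-carbon bridges, namely C6 and C2, C10 and C4, and C7 and C3. C5-C6 breaks and C8-C2 breaks, and the saturated bridge is gone from the bicycle. C6 and C2 become ethene, one of the two products, with a methylene end at each carbon, and C2-C6 rises to a double bond. The other product is an arene, a single six-membered ring of C4, C10, C5, C7, C3 and C8. In it C5-C10, C5-C7, C4-C8 and C8-C3, each drawn single in the reactant, gain double-bond character. C10-C4 and C3-C7, each drawn double in the reactant, are ring bonds of the arene. No pair of atoms is newly joined: every bond on the product side links atoms already bonded in the reactant. C5 and C8 each carry one hydrogen and are stereocentres in the reactant, and the arene has no stereocentre. The ester oxygen of the acetate group stands on C4, and C3 and C7 each bear a cyano group.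

The class is one in which one molecule becomes two; everything here is at B3LYP-D3(BJ)/def2-SVP in the gas phase, the geometries and harmonic frequencies too; the two reaction energies told here are taken between the separate, relaxed molecules of the two sides, as the product side's energy less the reactant side's. The electronic reaction energy of this step, 4.8 kcal/mol, becomes -0.2 kcal/mol with zero-point energy: the correction amounts to -5.0 kcal/mol. Splitting one molecule into two turns some vibrations into free motion; each vibration holds zero-point energy even at absolute zero, and the product side carries less of that energy. For the 8,144 computed steps of whatever class in which one molecule becomes two, the largest with 24 non-hydrogen atoms, the middle one of the corrections is -3.8 kcal/mol; four in five stay between -5.0 kcal/mol and -2.4 kcal/mol; a step of an unknown class can go by this: take 3.8 kcal/mol off its electronic reaction energy, give or take 1.4 kcal/mol. Counting this class alone, 149 steps give a median correction of -4.4 kcal/mol, four in five between -4.9 kcal/mol and -3.6 kcal/mol; this step's own correction lies under that range. For a further step of the class: take 4.4 kcal/mol off its electronic reaction energy to obtain the one with zero-point energy; margin 0.8 kcal/mol, as far as that range reaches from the median; the two margins come from how far the corrections scatter; the error of the level itself is in neither. For this step the coarser estimate is 1.0 kcal/mol, the computed value -0.2 kcal/mol: 1.2 kcal/mol away, inside the coarser rule's margin of 1.4 kcal/mol. The class's rule on this step: 4.8 kcal/mol less 4.4 kcal/mol gives 0.4 kcal/mol, 0.6 kcal/mol from the computed -0.2 kcal/mol, inside the class's margin of 0.8 kcal/mol; on this step the class's rule is the closer of the two; since the class's margin is the longer side of the class's range, a step beyond the end nearer the median can still lie inside that margin. With the geometries unchanged, a better level, ωB97M-V/def2-TZVP, gives this step an electronic reaction energy of +8.4 kcal/mol. With zero-point energy that makes +3.4 kcal/mol, which is uphill, not downhill.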